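`c1ccc(O[C:1]2=[CH:8][C@@H:6]3CC[C@H:9]2[C:4]3=[O:2])cc1`

A phenoxy group on C1 and a carbonyl bridge at C4: those are the groups you meet at the reacting atoms of `c1ccc(O[C:1]2=[CH:8][C@@H:6]3CC[C@H:9]2[C:4]3=[O:2])cc1>>[O+:2]#[C-:4].c1ccc(O[C:1]2=[CH:9]CC[CH:6]=[CH:8]2)cc1`. The step drawn here, read from left to right, is a cheletropic loss of carbon monoxide from a cyclic ketone to a diene.

What is the reactant? Read `[O:2]=[C:4]1[C@@H:9]2CC[C@H:6]1[CH:8]=[C:1]2Oc1ccccc1` ring by ring. It is a bicyclic ketone. Its six-membered carbon ring runs from C1 to C8, on to C6, through two methylene carbons to C9, and back to C1. C4 spans that ring as a one-carbon bridge: it is bonded to C6 and to C9, and it carries O2 as its carbonyl oxygen. What do C6 and C9 bear? Each is a bridgehead with one hydrogen, and each has a methylene neighbour in the ring. C1 and C8 share the one double bond of the ring. C1 bears the phenoxy group through its oxygen and is bonded to C9, while C8 bears one hydrogen and is bonded to C6. The phenyl ring and the two methylene carbons stand outside the bonds that change.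

Which bonds change, then? Two bonds break, C6-C4 and C9-C4, and C4 departs with O2. C4-O2 rises to a triple bond in carbon monoxide, `[C-]#[O+]`. In the ring, C8-C1 drops to a single bond, while C6-C8 and C1-C9 each rise to a double bond. What is new in the diene `[CH:6]1=[CH:8][C:1](Oc2ccccc2)=[CH:9]CC1`? C6 and C9 are now alkene carbons, each bearing one hydrogen, and C1, with its phenoxy group, is an inner carbon of the diene.

Gas phase, electronic energies, barriers from the reactant at its lowest located minimum; the geometries come from B3LYP-D3(BJ)/def2-SVP. From B3LYP-D3(BJ)/def2-SVP to B3LYP-D3(BJ)/def2-TZVP this step's barrier goes from 33.6 kcal/mol to 30.7 kcal/mol: by -2.9 kcal/mol. Its class, 378 steps computed alike, has a median of -3.5 kcal/mol for that change, with eight of ten from -4.0 kcal/mol to -2.7 kcal/mol: this step lies inside that span. A next step of this class computed alike: its barrier at B3LYP-D3(BJ)/def2-SVP plus the class's median, give or take 0.8 kcal/mol, is what to expect at B3LYP-D3(BJ)/def2-TZVP: it held in eight of ten or more of these steps. For this step too the sum came within the allowance: 30.1 kcal/mol, 0.6 kcal/mol from its barrier at B3LYP-D3(BJ)/def2-TZVP.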